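Which number do I give when someone asks for the barrier of this step?

Begin with the bonds that have to be made, here in the drawing: `C[C:1](c1ccccc1)=[N+:7]=[N-:5].c1coc([C:4]#[CH:6])n1>>C[C@@:1]1(c2ccccc2)[N:7]=[N:5][C:4](c2ncco2)=[CH:6]1`. C1-C6 forms and N5-C4 forms. Those two are the new bonds, and the drawing marks none that breaks outright. C1 is the carbon of the diazo group, and it carries a methyl group and a phenyl ring. N7 is the central nitrogen of that group and N5 its terminal one. C4 and C6 are the two carbons of the alkyne: C6 bears a hydrogen, and C4 bears the five-membered ring with oxygen and nitrogen in it. In the product C1-N7 drops to a single bond, and C6-C4 stands as a double bond in the new ring. C1 is joined to N7, N7 to N5, N5 to C4, C4 to C6 and C6 to C1, so a ring of five atoms closes. The step drawn here, read from left to right, is a 1,3-dipolar cycloaddition of a diazo compound to an alkyne.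

Two things are open now. How high is the saddle point between these structures? And how much does the answer depend on the way the energy is worked out?

Every height needs a stated convention, so let us fix one at once. The level is ωB97M-V/def2-TZVP//B3LYP-D3(BJ)/def2-SVP in the gas phase, the energies are given in electronic energy and a barrier is counted from the separated molecules, unless something else is named. The climb to the saddle point comes out as a 12.2 kcal/mol barrier at ωB97M-V/def2-TZVP//B3LYP-D3(BJ)/def2-SVP in the gas phase, in electronic energy, above the separated molecules.

That is one answer to your question, and others stand beside it for the very same saddle point. Hold the geometries still and let only the energy evaluation vary. On the geometries optimised at B3LYP-D3(BJ)/def2-SVP, the saddle point's and those of the minima on both sides, the barrier in electronic energy above the separated molecules in the gas phase comes to 9.6 kcal/mol at B3LYP-D3(BJ)/def2-SVP, 8.0 kcal/mol at B3LYP-D3(BJ)/6-31G(d), 11.6 kcal/mol at B3LYP-D3(BJ)/def2-TZVP, 12.3 kcal/mol at ωB97X-D/def2-SVP and 12.2 kcal/mol at ωB97M-V/def2-TZVP.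

Each of these values can be read against the level that produced the geometries, and each difference deserves a sentence of its own. To begin with, in electronic energy in the gas phase, the change from B3LYP-D3(BJ)/def2-SVP to B3LYP-D3(BJ)/6-31G(d)//B3LYP-D3(BJ)/def2-SVP lowers the barrier, counted from the separated molecules, by 1.6 kcal/mol. Next, in electronic energy in the gas phase, the change from B3LYP-D3(BJ)/def2-SVP to B3LYP-D3(BJ)/def2-TZVP//B3LYP-D3(BJ)/def2-SVP raises the barrier, counted from the separated molecules, by 2.0 kcal/mol. Finally, in electronic energy in the gas phase, the change from B3LYP-D3(BJ)/def2-SVP to ωB97X-D/def2-SVP//B3LYP-D3(BJ)/def2-SVP raises the barrier, counted from the separated molecules, by 2.7 kcal/mol.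

Where does the step lead? It leads to the ring `C[C@:1]1(c2ccccc2)[CH:6]=[C:4](c2ncco2)[N:5]=[N:7]1`, in which C1 carries four different groups. The path has a reaction energy of -42.2 kcal/mol at B3LYP-D3(BJ)/def2-SVP in the gas phase, in electronic energy, between the minima at the two ends of the path. The calculation also returns a reaction energy of -49.1 kcal/mol at ωB97M-V/def2-TZVP//B3LYP-D3(BJ)/def2-SVP in the gas phase, in electronic energy, between the minima at the two ends of the path.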